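In `CC(=O)[C:1]1=[CH:11][CH2:4][CH2:13][CH:8]=[C:10]1C` the reacting carbons C4 and C13 are neighbouring methylene carbons in a six-membered ring. The acetyl group stands on C1 and the methyl group on C10. C4 is bonded to C11 and C13 to C8, and each of these two ring carbons bears one hydrogen. The ring's two double bonds are C1-C11 and C8-C10, with C10-C1 as the single bond between them. In `N#C/[CH:7]=[CH:12]\C#N` the alkene carbons C7 and C12 each bear one hydrogen and one cyano group, and the two cyano groups stand on the same side of the C7-C12 double bond. The full reaction, with its labels, is `CC(=O)[C:1]1=[CH:11][CH2:4][CH2:13][CH:8]=[C:10]1C.N#C/[CH:7]=[CH:12]\C#N>>CC(=O)[c:1]1[cH:11][cH:4][cH:13][cH:8][c:10]1C.N#C[CH2:7][CH2:12]C#N`. As drawn, from left to right, this step is a transfer of two hydrogens from a dihydroarene to an alkene, drawn as one step. Hydrogen H4 goes from C4 to C7: the C4-H4 bond breaks and the H4-C7 bond forms. Hydrogen H13 goes from C13 to C12: the C13-H13 bond breaks and the H13-C12 bond forms. The C7-C12 bond drops to a single bond, and `N#C[CH2:7][CH2:12]C#N` has two new methylene carbons, C7 and C12, each bearing two hydrogens and a cyano group. New on the other side is a benzene ring, `CC(=O)[c:1]1[cH:11][cH:4][cH:13][cH:8][c:10]1C`, in which C4 and C13 each bear one hydrogen and the acetyl and methyl groups stand on neighbouring carbons. The geometries come from B3LYP-D3(BJ)/def2-SVP; the barriers, electronic energies in the gas phase, count from the separated molecules. +3.8 kcal/mol: by so much this step's barrier moves from B3LYP-D3(BJ)/def2-SVP, 19.1 kcal/mol, to B3LYP-D3(BJ)/def2-TZVP, 22.9 kcal/mol. The median move among 50 steps of its class computed alike is +4.1 kcal/mol; the middle eight tenths reach from +3.5 kcal/mol to +4.9 kcal/mol: this step lies inside that span. The rule to carry over to a next step of this class computed alike: barrier at B3LYP-D3(BJ)/def2-SVP plus the class's median gives the barrier at B3LYP-D3(BJ)/def2-TZVP, within 0.8 kcal/mol for eight of ten or more of the steps counted. If nothing is added, this step's barrier at B3LYP-D3(BJ)/def2-SVP is 3.8 kcal/mol off the one at B3LYP-D3(BJ)/def2-TZVP; once the median is added the distance is 0.3 kcal/mol (the sum: 23.2 kcal/mol): within the allowance. The 50 steps counted include this step. B3LYP-D3(BJ)/def2-TZVP puts this step's barrier too low: on the same geometries ωB97M-V/def2-TZVP gives 30.1 kcal/mol.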